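Question: for the rearrangement `C[N:5]1[C:3](=O)[CH:7]1[C:6](=O)O>>C[N:5]([C:6](=O)O)[CH:7]=[C:3]=O`, how high is the barrier at each of the levels applied to the same set of optimised structures?

Answer. Two bonds break and one forms. N5-C6 forms, C7-C6 breaks and N5-C3 breaks. C7-C3, drawn single in the reactant, rises to a double bond in the product.

The reactant `C[N:5]1[C:3](=O)[CH:7]1[C:6](=O)O` is a ring of three atoms, N5, C3 and C7. N5 carries a methyl group, C3 is a carbonyl carbon, and C7 carries the carboxylic acid group through C6. In the product `C[N:5]([CH:7]=[C:3]=O)[C:6](=O)O` that ring is gone. The acid carbon C6 now sits on N5, and C7 and C3 belong to a chain of cumulated double bonds that ends in the oxygen on C3. The acid group therefore moves from C7 to the neighbouring N5 while the ring opens at the bond between N5 and C3. At the saddle point the reacting atoms form a ring of four atoms.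

The saddle point and the minima on both sides of it were optimised at B3LYP-D3(BJ)/def2-SVP, and every other level is a single point on those structures. What does the climb cost at the level of the optimisation? What do the other two levels give for it? What does the dispersion term contribute?

The convention comes before any energy: barriers are counted from the minimum at the reactant end of the path; unless something else is named they are given in electronic energy, in the gas phase, at B3LYP-D3(BJ)/def2-SVP.

For the migration of C6 with ring opening, the optimisation level yields a 55.7 kcal/mol barrier in electronic energy above the minimum at the reactant end of the path at B3LYP-D3(BJ)/def2-SVP in the gas phase. The same functional and basis set with the dispersion term left out leads to a 56.7 kcal/mol barrier in electronic energy above the minimum at the reactant end of the path at B3LYP/def2-SVP//B3LYP-D3(BJ)/def2-SVP in the gas phase. The third level returns a 52.4 kcal/mol barrier in electronic energy above the minimum at the reactant end of the path at ωB97M-V/def2-TZVP//B3LYP-D3(BJ)/def2-SVP in the gas phase.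

The reaction energies are taken in the same order of levels. The optimisation level has a reaction energy in electronic energy between the minima at the two ends of the path at B3LYP-D3(BJ)/def2-SVP in the gas phase that comes to -13.3 kcal/mol. Leaving out the dispersion term leaves a reaction energy in electronic energy between the minima at the two ends of the path at B3LYP/def2-SVP//B3LYP-D3(BJ)/def2-SVP in the gas phase that comes to -12.6 kcal/mol. From the third level comes a reaction energy in electronic energy between the minima at the two ends of the path at ωB97M-V/def2-TZVP//B3LYP-D3(BJ)/def2-SVP in the gas phase that comes to -14.1 kcal/mol.

Now the shifts of the barrier. As for the dispersion term, at B3LYP-D3(BJ)/def2-SVP, in electronic energy, the D3(BJ) dispersion term moves the barrier, counted from the minimum at the reactant end of the path, by 0.9 kcal/mol, which counts as about the same. As for the third level, set against B3LYP-D3(BJ)/def2-SVP, ωB97M-V/def2-TZVP//B3LYP-D3(BJ)/def2-SVP lowers the barrier, counted from the minimum at the reactant end of the path, by 3.4 kcal/mol, both in electronic energy in the gas phase.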